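Let us start with the ring on the board, `c1ccc([C@H:7]2[C:5](c3ncco3)=[CH:9][CH2:2][N:6]=[N:8]2)cc1`. A phenyl group sits on C7, and C7 is bonded to N8. An oxazole ring sits on C5, the neighbour of C7. C9 carries one hydrogen and is double-bonded to C5, while C2 is a methylene end bonded to C9 and N6. N6 and N8 are joined by a double bond, and the ring as drawn has six atoms.

Now we write out the whole step: `c1ccc([C@H:7]2[C:5](c3ncco3)=[CH:9][CH2:2][N:6]=[N:8]2)cc1>>c1ccc(/[CH:7]=[C:5](\c2ncco2)[CH:9]=[CH2:2])cc1.[N:8]#[N:6]`.

As drawn, from left to right, this step is a retro-Diels-Alder loss of dinitrogen from a 3,6-dihydropyridazine to a diene.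

Reading across the arrow, we see two bonds break, C7-N8 and C2-N6, and the two nitrogens leave as dinitrogen. C5-C9 drops to a single bond. C7-C5 rises to a double bond, and so does C9-C2, while N6-N8 rises to a triple bond.

The saddle point and the minima on both sides were optimised at B3LYP-D3(BJ)/def2-SVP, and every other level here is a single point on those geometries. So we have questions to put to this one saddle point. How high is the barrier at each level? How far apart do the numbers lie? And what does the reaction energy come to at each level?

We need a convention for the board: barriers are counted from the reactant at its lowest located minimum; unless something else is named they are given in electronic energy, in the gas phase, at B3LYP-D3(BJ)/def2-SVP. Our starting entry is a barrier of 10.5 kcal/mol in electronic energy above the reactant at its lowest located minimum at B3LYP-D3(BJ)/def2-SVP in the gas phase. Beneath it we write a barrier of 9.9 kcal/mol in electronic energy above the reactant at its lowest located minimum at B3LYP/def2-SVP//B3LYP-D3(BJ)/def2-SVP in the gas phase. The next entry is a barrier of 8.0 kcal/mol in electronic energy above the reactant at its lowest located minimum at B3LYP-D3(BJ)/def2-TZVP//B3LYP-D3(BJ)/def2-SVP in the gas phase. Another line holds a barrier of 14.1 kcal/mol in electronic energy above the reactant at its lowest located minimum at PBE0-D3(BJ)/def2-SVP//B3LYP-D3(BJ)/def2-SVP in the gas phase. We add a barrier of 13.4 kcal/mol in electronic energy above the reactant at its lowest located minimum at ωB97X-D/6-311+G(d,p)//B3LYP-D3(BJ)/def2-SVP in the gas phase. The column closes with a barrier of 12.5 kcal/mol in electronic energy above the reactant at its lowest located minimum at ωB97M-V/def2-TZVP//B3LYP-D3(BJ)/def2-SVP in the gas phase.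

Now the reaction energies, in the same order. Our starting entry is a reaction energy in electronic energy between the separate, relaxed molecules of the two sides at B3LYP-D3(BJ)/def2-SVP in the gas phase that comes to -29.9 kcal/mol. Beneath it we write a reaction energy in electronic energy between the separate, relaxed molecules of the two sides at B3LYP/def2-SVP//B3LYP-D3(BJ)/def2-SVP in the gas phase that comes to -34.9 kcal/mol. The next entry is a reaction energy in electronic energy between the separate, relaxed molecules of the two sides at B3LYP-D3(BJ)/def2-TZVP//B3LYP-D3(BJ)/def2-SVP in the gas phase that comes to -36.7 kcal/mol. Another line holds a reaction energy in electronic energy between the separate, relaxed molecules of the two sides at PBE0-D3(BJ)/def2-SVP//B3LYP-D3(BJ)/def2-SVP in the gas phase that comes to -21.9 kcal/mol. We add a reaction energy in electronic energy between the separate, relaxed molecules of the two sides at ωB97X-D/6-311+G(d,p)//B3LYP-D3(BJ)/def2-SVP in the gas phase that comes to -31.7 kcal/mol. This column closes with a reaction energy in electronic energy between the separate, relaxed molecules of the two sides at ωB97M-V/def2-TZVP//B3LYP-D3(BJ)/def2-SVP in the gas phase that comes to -35.0 kcal/mol.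

That leaves the shifts in the barrier, each taken against the level at which the geometry was found. Going from B3LYP-D3(BJ)/def2-SVP to B3LYP/def2-SVP//B3LYP-D3(BJ)/def2-SVP, in electronic energy in the gas phase, moves the barrier, counted from the reactant at its lowest located minimum, by 0.6 kcal/mol, which counts as about the same. Next, going from B3LYP-D3(BJ)/def2-SVP to B3LYP-D3(BJ)/def2-TZVP//B3LYP-D3(BJ)/def2-SVP, in electronic energy in the gas phase, lowers the barrier, counted from the reactant at its lowest located minimum, by 2.4 kcal/mol. Then going from B3LYP-D3(BJ)/def2-SVP to PBE0-D3(BJ)/def2-SVP//B3LYP-D3(BJ)/def2-SVP, in electronic energy in the gas phase, raises the barrier, counted from the reactant at its lowest located minimum, by 3.6 kcal/mol. Beside that we note that going from B3LYP-D3(BJ)/def2-SVP to ωB97X-D/6-311+G(d,p)//B3LYP-D3(BJ)/def2-SVP, in electronic energy in the gas phase, raises the barrier, counted from the reactant at its lowest located minimum, by 3.0 kcal/mol. Finally, going from B3LYP-D3(BJ)/def2-SVP to ωB97M-V/def2-TZVP//B3LYP-D3(BJ)/def2-SVP, in electronic energy in the gas phase, raises the barrier, counted from the reactant at its lowest located minimum, by 2.0 kcal/mol.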